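Start with what the forecaster could see, and what not. It had the two drawn molecules, the list of bonds that change, and the question. It had no energy, no distance and no bond order from any calculation. You are in the same position for the next minute, so look at the drawing with me: `O=[C:2]1CN[CH2:7]1.[CH2:6]=[CH2:9]>>O=[C:2]1CN[CH2:7][CH2:6][CH2:9]1`.

Who is who? Partner A is `O=[C:2]1CN[CH2:7]1`, which bears C2 and C7, and partner B is `[CH2:6]=[CH2:9]`, which bears C6 and C9. Partner A is a ring of four atoms, and in it C2 carries the carbonyl oxygen while C7 is a methylene group next to nitrogen. Partner B has only its two methylene ends. The ring bond C7-C2 breaks. C7-C6 forms, and C9-C2 forms as well, so the two carbons of partner B end up between C7 and C2 and the product `O=[C:2]1[CH2:9][CH2:6][CH2:7]NC1` has a ring of six atoms. The reacting atoms C2, C7, C6 and C9 form a ring of four atoms at the saddle point.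

How did the forecaster go on from there? The forecaster reasoned that pushing a double bond into a single bond in one motion would need an awkward arrangement, and it expected a very costly climb from that. It thought that the small ring would make the breaking bond weak to begin with, and that the carbonyl group and the nitrogen would share the burden developing at C2 (a mistake about the nitrogen, which is bonded to C7 and cut off from C2 by saturated carbons). Even so, the forecaster expected the climb to stay very costly. On the geometry, the forecaster pictured C7 as a plain methylene centre (probably wrongly, since the nitrogen's lone pair can steady it) that would bond readily to an alkene carbon, so it expected C7-C6 to be the more developed of the two new bonds. C2 was thought to be less eager to bond, since the forecaster judged it steadied by its neighbours, mistakenly counting the nitrogen among them, so it expected C9-C2 to be the longer contact. With the old bond stretched and both new ones partly made, the forecaster expected a central saddle point.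

Now to the optimised structure, and you may ask where the atoms stand. At C7 and the near end of partner B, the saddle point has C7-C6 measuring 2.35 Å at the transition state. The forecast of 2.15 Å for C7-C6 is 0.20 Å shorter than the calculated value. What about the carbonyl side? There the geometry shows C9-C2 measuring 1.85 Å. For that contact, the forecast of 2.30 Å for C9-C2 is 0.45 Å longer than the calculated value. The old ring bond is found as C7-C2 measuring 1.96 Å, against C7-C2 measuring 1.54 Å at the reactant end of the path.

Lengths are one ruler; you also want to know how far each bond has come. A word on the convention: bond orders are Wiberg bond orders in the IAO basis and charges are IAO charges, at B3LYP-D3(BJ)/def2-SVP. On that ruler, C7-C6 stands at 22% of its change in bond order at the transition state, and C9-C2 stands at 51% of its change in bond order. The guess that C7-C6 would be the more developed new bond, and C9-C2 the longer contact, does not hold. For the breaking bond, C7-C2 stands at 48% of its change in bond order. Averaged, the three forming and breaking bonds have made 41% of their change in bond order on average. On the place of the saddle point along the way, the blind forecast that the transition state would be central holds: this is a central transition state.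

What does it cost to get there? Before any energy, fix the convention: unless something else is named, an energy here is an electronic energy at M06-2X/def2-TZVP on geometries from B3LYP-D3(BJ)/def2-SVP in the gas phase, and a barrier is counted from the separated molecules. You can split the cost between the two molecules. Bending the ring takes 44.0 kcal/mol of electronic energy to distort partner A into its transition-state shape at B3LYP-D3(BJ)/def2-SVP in the gas phase. The alkene needs 6.5 kcal/mol of electronic energy to distort partner B into its transition-state shape at B3LYP-D3(BJ)/def2-SVP in the gas phase. Between the two bent molecules the calculation finds an electronic interaction energy of 2.3 kcal/mol between the two distorted partners at the transition state at B3LYP-D3(BJ)/def2-SVP in the gas phase. On the geometry's own method the climb comes out as a barrier of 52.9 kcal/mol in electronic energy above the separated molecules at B3LYP-D3(BJ)/def2-SVP in the gas phase. With the refined energy you get a barrier of 54.8 kcal/mol in electronic energy above the separated molecules at M06-2X/def2-TZVP//B3LYP-D3(BJ)/def2-SVP in the gas phase. As to the height, the blind forecast of 60.0 kcal/mol for the barrier in electronic energy above the separated molecules at M06-2X/def2-TZVP//B3LYP-D3(BJ)/def2-SVP in the gas phase lies 5.2 kcal/mol over the calculated value.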